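`[H]/N=[CH:7]\[C:9](=O)[NH2:4]`

How does this small molecule split in two, and how high is its barrier? The ring of atoms in which the bonds change holds four atoms at the saddle point, C7, C9, N4 and H4, and it belongs to the reaction `[H]/N=[CH:7]\[C:9](=O)[NH2:4]>>O=[C:9]=[NH:4].N=[CH2:7]`. The steps of one class all share one pattern of changing bonds between the same elements; in this step a carbon-hydrogen bond forms, a carbon-carbon bond breaks, a hydrogen-nitrogen bond breaks and a carbon-nitrogen single bond becomes a double bond; the members are steps that start from one molecule, taken from two public data sets and computed anew. Of a structure only the changing bonds, and which of them have an atom in common, decide on membership; 9 non-hydrogen atoms is the largest member's size. The reactant, `[H]/N=[CH:7]\[C:9]([NH2:4])=O`, is iminoacetamide. C9 is the carbonyl carbon of a primary amide: it bears the oxygen and the amino nitrogen N4, and a single bond joins it to C7. C7 is the carbon of an imine, with one hydrogen and a double bond to a nitrogen that carries a hydrogen of its own. N4 bears two hydrogens, and H4 is one of them. In this step N4-H4 breaks and C7-H4 forms. C9-C7 breaks as well, and C9-N4 rises to a double bond. The one molecule becomes two: isocyanic acid, `[NH:4]=[C:9]=O`, in which C9 carries double bonds to oxygen and to N4 and N4 carries one hydrogen, and methanimine, `[CH2:7]=N`, in which C7 carries two hydrogens, the former H4 among them. B3LYP-D3(BJ)/def2-SVP, gas phase, for energies, geometries and harmonic frequencies alike; in this class one molecule passes through the saddle point, and both barriers count from the minimum at the reactant end of the path. No vibration is ever at rest; what all of them keep at absolute zero is the zero-point energy, and its change enters the barrier. The electronic barrier of this step, 80.9 kcal/mol, becomes 75.7 kcal/mol with zero-point energy: the correction amounts to -5.2 kcal/mol. Over 163 counted steps of the class: a median correction of -5.1 kcal/mol, -6.6 kcal/mol to -3.5 kcal/mol for four in five; this step's correction lies inside that range. An estimate for a further step of the class: its electronic barrier with 5.1 kcal/mol taken off, give or take 1.6 kcal/mol; at least four counted steps in five bear that out. What the median correction gives here, 75.8 kcal/mol, misses the computed 75.7 kcal/mol by 0.1 kcal/mol: inside the margin.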